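`COC(=O)[C@@:8]12[N:5]=[N:9][C@@H:4]([N:10]=[N:6]1)[C:11](C)=[C:7]2SC`

Start with what sits on the reacting atoms. C8 is a bridgehead carbon that carries the ester group, and it is bonded to N5, N6 and C7. C4 is the other bridgehead, carries a hydrogen, and is bonded to N9, N10 and C11. Next door, C7 holds the methylthio group and C11 holds a methyl group, with a double bond between those two carbons. N5 and N9 form one two-nitrogen bridge between the bridgeheads, and N6 and N10 form the other.

The step as drawn is `COC(=O)[C@@:8]12[N:5]=[N:9][C@@H:4]([N:10]=[N:6]1)[C:11](C)=[C:7]2SC>>COC(=O)[c:8]1[n:5][n:9][cH:4][c:11](C)[c:7]1SC.[N:10]#[N:6]`. The step drawn here, read from left to right, is a retro-Diels-Alder loss of dinitrogen from the bicyclic adduct of an azine and an alkyne. C8-N6 and N10-C4 are the two bonds that break. N6 and N10 leave as `N#N`, and the remaining ring comes away as `COC(=O)c1nncc(C)c1SC`.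

The forecaster reasoned that these two bonds were unequal. Charge or radical character building at C8 could spread into the ester group, so C8-N6 should start to lengthen ahead of N10-C4. The forecaster expected N10-C4 to go once the system was committed. A discrete intermediate should be absent, so the path would run in one stage through one transition state. The forecaster reasoned that the step would release a great deal of energy, and it reasoned that this gain would be recovered only partly at the saddle point, so the transition state should come early. The forecaster judged the barrier to be lower than for saturated analogues.

Now the calculation. What follows is electronic energy at B3LYP-D3(BJ)/def2-SVP in the gas phase, with each barrier counted from the minimum at the reactant end of the path, wherever nothing else is named. Bond orders are Wiberg bond orders in the IAO basis and charges are IAO charges.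

Where does the transition state lie? The transition state lies at 16% of the stretch of the path in which the bonds change. For C8-N6 and N10-C4, the point at 16% of the stretch of the path in which the bonds change has an electronic energy at B3LYP-D3(BJ)/def2-SVP in the gas phase of 1.7 kcal/mol above the minimum at the reactant end of the path, with 1.72 Å for C8-N6 (bond order 0.67), 1.68 Å for N10-C4 (0.71).

How high is that climb? In the calculation it comes to a barrier of 2.6 kcal/mol above the minimum at the reactant end of the path, in electronic energy at ωB97M-V/def2-TZVP//B3LYP-D3(BJ)/def2-SVP in the gas phase, next to a barrier of 1.7 kcal/mol above the minimum at the reactant end of the path, in electronic energy at B3LYP-D3(BJ)/def2-SVP in the gas phase. The blind forecast of 22.0 kcal/mol for the barrier in electronic energy above the minimum at the reactant end of the path at B3LYP-D3(BJ)/def2-SVP in the gas phase proved 20.3 kcal/mol too high.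

As for the position of the saddle point, the blind forecast that the transition state would be early holds: early or late is judged here by the bond orders: on average the two breaking bonds have come 25% of their way at the transition state (early under 40%, late over 60%), which makes it early; the place on the way, in per cent of the stretch, is a second measure.

Do C8-N6 and N10-C4 change together or one after the other? The blind forecast that C8-N6 would change before N10-C4 along the path does not hold: along the path C8-N6 and N10-C4 change together. C8-N6 has made half of its change by 32% of the stretch of the path in which the bonds change, and N10-C4 has made half of its change by 33% of that stretch.

Then, for C8-N6 and N10-C4 once more, the point at 48% of the stretch of the path in which the bonds change has an electronic energy at B3LYP-D3(BJ)/def2-SVP in the gas phase of 11.1 kcal/mol below the minimum at the reactant end of the path, with 2.01 Å for C8-N6 (bond order 0.27), 2.00 Å for N10-C4 (0.28). The path goes on beyond the point at 48% of that stretch: the energy there is still 50.9 kcal/mol above the minimum at the product end of the path. The calculation gives a reaction energy that comes to -62.0 kcal/mol between the minima at the two ends of the path, in electronic energy at B3LYP-D3(BJ)/def2-SVP in the gas phase.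

Does the path run in one stage or several? The blind forecast that the path would run in one stage holds: the path has a single stage.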